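In `N[C:3](=O)[O:4][C:7](=O)[O:2]O>>O=[C:7]=[O:4].N[C:3](=O)[O:2]O` the bond to be made is C3-O2, and the bonds to be broken are C3-O4 and C7-O2. Its class: steps of two public data sets, computed anew, in which bonds between the same elements form, break and change their order in the same pattern.

The reactant `N[C:3](=O)[O:4][C:7](=O)[O:2]O` is a neutral open chain with no ring and no formal charge on any atom. At one end, an amino group stands on C3. C3 also carries a doubly bonded oxygen and a single bond to O4, which gives it three neighbours. O4 has two neighbours, C3 and C7, and forms the bridge between the two carbonyl carbons. C7 likewise has three neighbours: a doubly bonded oxygen of its own, O4 and O2. O2 also has two neighbours, C7 and the oxygen of a hydroxyl group, which it holds through an oxygen-oxygen single bond. Neither C3 nor C7 bears a hydrogen. The two hydrogens of the amino group and the one of the hydroxyl group stand outside the list of changing bonds.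

In this step, C3-O2 forms, C3-O4 breaks and C7-O2 breaks. C7-O4 rises to a double bond. O2 thus changes its carbon partner from C7 to C3, while O4 parts from C3 and stays on C7. At the saddle point, the reacting atoms C3, O2, C7 and O4 form a ring of four atoms.

Two molecules result. One is carbon dioxide, `O=[C:7]=[O:4]`, in which C7 now bears two doubly bonded oxygens, one of them O4. The other is `N[C:3](=O)[O:2]O`, in which C3 now bears O2 in place of O4.

Both barriers are electronic energies in the gas phase, counted from the minimum at the reactant end of the path, on geometries from B3LYP-D3(BJ)/def2-SVP. The barrier of this step: 38.2 kcal/mol at B3LYP/def2-SVP; 37.2 kcal/mol at B3LYP-D3(BJ)/def2-SVP; the move, -1.0 kcal/mol. The 112 steps of its class computed alike show -0.7 kcal/mol in the median for that change, eight of ten between -1.5 kcal/mol and -0.1 kcal/mol: this step lies inside that span. Add the class's median to a barrier at B3LYP/def2-SVP: in eight of ten or more of these steps the sum lay within 0.8 kcal/mol of the barrier at B3LYP-D3(BJ)/def2-SVP; on a next step of the class allow for as much. For this step the sum is 37.5 kcal/mol and the barrier at B3LYP-D3(BJ)/def2-SVP 37.2 kcal/mol: 0.3 kcal/mol apart, within the allowance; taken as it is, the barrier at B3LYP/def2-SVP misses that at B3LYP-D3(BJ)/def2-SVP by 1.0 kcal/mol; this step is one of the 112 steps counted.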